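`O=[CH:9][N:4](O)[CH2:3][NH2:1]`

I start with the bonds. N1-C9 forms. N4-C9 breaks. C3-N1 breaks. C3-N4 rises to a double bond. That is what turns `O=[CH:9][N:4](O)[CH2:3][NH2:1]` into `O[N:4]=[CH2:3]` and `O=[CH:9][NH2:1]`.

I read the reactant as drawn. N4 carries three groups: a hydroxyl group, the formyl carbon C9 and the methylene carbon C3. C3 in turn holds the amino nitrogen N1. So N1 and C9 are linked through C3 and N4. The formyl group has to pass from N4 to N1, and C3 has to let N1 go. The reacting atoms are N1, C3, N4 and C9. At the saddle point they form a ring of four atoms.

I commit to that picture. One molecule goes in, two come out.

Now the questions. How high is the saddle point above the reactant? Where do the products lie? And how far does each answer depend on the level that is asked?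

I need a convention before any energy: unless something else is named, an energy here is an electronic energy at B3LYP-D3(BJ)/def2-SVP in the gas phase, and a barrier is counted from the minimum at the reactant end of the path. The saddle point and the minima on both sides were optimised at B3LYP-D3(BJ)/def2-SVP. Every other level is a single point on those structures.

The geometry's own level comes up with a barrier of 57.0 kcal/mol in electronic energy above the minimum at the reactant end of the path at B3LYP-D3(BJ)/def2-SVP in the gas phase. For the two ends of the path I find a reaction energy in electronic energy between the minima at the two ends of the path at B3LYP-D3(BJ)/def2-SVP in the gas phase that comes to -4.6 kcal/mol.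

Next level. The calculation gives a barrier of 58.6 kcal/mol in electronic energy above the minimum at the reactant end of the path at M06-2X/def2-TZVP//B3LYP-D3(BJ)/def2-SVP in the gas phase. What is the shift? Set against B3LYP-D3(BJ)/def2-SVP, M06-2X/def2-TZVP//B3LYP-D3(BJ)/def2-SVP raises the barrier, counted from the minimum at the reactant end of the path, by 1.7 kcal/mol, both in electronic energy in the gas phase. The products then: I note a reaction energy in electronic energy between the minima at the two ends of the path at M06-2X/def2-TZVP//B3LYP-D3(BJ)/def2-SVP in the gas phase that comes to -0.3 kcal/mol.

Third level. Here the same structures yield a barrier of 57.4 kcal/mol in electronic energy above the minimum at the reactant end of the path at ωB97M-V/def2-TZVP//B3LYP-D3(BJ)/def2-SVP in the gas phase. With it comes a reaction energy in electronic energy between the minima at the two ends of the path at ωB97M-V/def2-TZVP//B3LYP-D3(BJ)/def2-SVP in the gas phase that comes to -1.8 kcal/mol. And the shift of the barrier? Set against B3LYP-D3(BJ)/def2-SVP, ωB97M-V/def2-TZVP//B3LYP-D3(BJ)/def2-SVP moves the barrier, counted from the minimum at the reactant end of the path, by 0.5 kcal/mol, which counts as about the same, both in electronic energy in the gas phase.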